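Let us start with what is on the board. The reactant is `O[C@H:7]([C:1]#[CH:3])[CH2:5][C:4]#[N:8]`. C7 is the carbinol carbon: it carries the hydroxyl group, the ethynyl group through C1, and the cyanomethyl arm through C5. C3 is the terminal alkyne carbon, with its one hydrogen. C5 is a methylene, joined to the nitrile carbon C4, and N8 sits at the end of that arm. The product is `O[C@@H:7]1[CH:3]=[C:1]1[N:8]=[C:4]=[CH2:5]`. There C7, C1 and C3 make up a ring of three carbons, still with the hydroxyl group on C7, and C1 carries a chain that runs through N8 and C4 to the methylene C5.

Which bonds must change for that? C7-C5 breaks. C7-C3 forms, and that closes the small ring. N8-C1 forms, and the arm is now attached through its nitrogen. As drawn, C5-C4 rises to a double bond, and the triple bond C4-N8 becomes a double bond. The same goes for the triple bond C1-C3. The six reacting atoms form a ring of six in the transition state.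

What would one expect from the structures alone? The forecaster reasoned that a small unsaturated ring and a cumulated chain in place of a nitrile should cost a great deal. It reasoned that cutting a carbon-carbon single bond to a cyanomethyl fragment would be expensive as well, and that the nitrogen could reach C1 only awkwardly. It therefore expected a very high barrier. The forecaster assumed that the product would lie well above the reactant, so it expected a late transition state. The forecaster argued that the stretching of C7-C5 should be largely done before C3 could bond to C7. From that it expected a path in two stages, where loss of C5 and capture by nitrogen would come first and ring closure would come as a separate second stage.

Now we walk the path. Two conventions before any number: energies are given in electronic energy at B3LYP-D3(BJ)/def2-SVP in the gas phase, unless something else is named, and a barrier is counted from the minimum at the reactant end of the path; and by bond order is meant the Wiberg bond order in the IAO basis, by charge the IAO charge.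

We look at the start of the stretch and ask where the three atom pairs stand. The calculation gives that at 3% of the stretch of the path in which the bonds change the electronic energy at B3LYP-D3(BJ)/def2-SVP in the gas phase is 37.9 kcal/mol above the minimum at the reactant end of the path, with C7-C3 at 2.61 Å (bond order 0.03), N8-C1 at 2.29 Å (0.07), C7-C5 at 1.77 Å (0.84).

Next we go to the middle of the stretch and look at the same three pairs, with an eye on the old bond to C5 and the new contact at nitrogen. There, the calculation gives that at 50% of that stretch the energy is 82.5 kcal/mol, with C7-C3 at 2.26 Å (bond order 0.37), N8-C1 at 1.67 Å (0.64), C7-C5 at 2.40 Å (0.28).

Where on this stretch is the top? By the calculation, the transition state lies at 49% of the stretch of the path in which the bonds change. On its position: the blind forecast that the transition state would be late does not hold: judged by how far the bond changes have come, the transition state is central.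

How high is that top? The calculation gives a barrier of 82.6 kcal/mol in electronic energy above the minimum at the reactant end of the path at B3LYP-D3(BJ)/def2-SVP in the gas phase. Beside it, on the same geometries, stands a barrier of 92.8 kcal/mol in electronic energy above the minimum at the reactant end of the path at ωB97M-V/def2-TZVP//B3LYP-D3(BJ)/def2-SVP in the gas phase. On the height: the blind forecast of 75.0 kcal/mol for the barrier in electronic energy above the minimum at the reactant end of the path at B3LYP-D3(BJ)/def2-SVP in the gas phase came out 7.6 kcal/mol too low.

Do the bonds change one after the other? On the sequence: the blind forecast that C7-C5 would change before C7-C3 along the path holds: along the path C7-C3 lags behind C7-C5. The saddle point itself can be asked too, and there C7-C5 is further along than C7-C3 at the transition state.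

That leaves the shape of the path as a whole: the blind forecast that the path would run in two stages does not hold: along the path the bonds change in one stage.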